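Student: How close can one come to this ring closure's barrier and to its transition state when only the drawn structures are at hand?

Let us start with what the forecaster had and what it lacked. It had the two drawn reactants, the drawn product, the list of bonds that change, and the method that was to be used. It had no energy, no distance and no bond order. The whole step is `F/[CH:4]=[CH:8]/[CH:7]=[CH2:9].COC(=O)[C:5](CO)=[CH2:3]>>COC(=O)[C@:5]1(CO)[CH2:9][CH:7]=[CH:8][C@@H:4](F)[CH2:3]1`. To fix the names, partner A is `[CH2:9]=[CH:7]/[CH:8]=[CH:4]/F`, which bears C4, C7, C8 and C9, and partner B is `[CH2:3]=[C:5](CO)C(=O)OC`, which bears C3 and C5. Read the labels off the drawing. C4 carries the fluorine and is one end of the four-carbon chain of partner A, and C9 is the plain methylene at the other end. In partner B, C5 carries both the ester group and the hydroxymethyl group, and C3 is a methylene. C9-C5 forms and C4-C3 forms, so a six-membered ring closes. C7-C8 rises to a double bond. C9-C7, C8-C4 and C5-C3 each drop to a single bond.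

From there the forecaster reasoned about the two new bonds one at a time. It expected the bond to the methylene C3 to be the tighter one at the saddle point. The forecaster argued that C3 is open to approach and should be the place where the four-carbon chain attacks. It reasoned that C5 bears two substituents, so the bond there should be held back. The forecaster thought the ester group on C5 would polarise the double bond and gather the bond making at C3. For the barrier, the forecaster assumed the height usual for a plain addition of this kind as a starting value. It expected the second substituent on C5, the pairing of the ends and the exo approach each to add something. On the place of the saddle point along the path, the forecaster judged that the tighter bond would already be partly made, and it concluded that the transition state would be central.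

Now to the calculation, beginning with geometry. The reacting atoms form a ring of six at the saddle point, in the exo arrangement, with the ester carbonyl group s-cis to the reacting C5-C3 double bond. The optimised saddle point has a C4-C3 distance of 2.11 Å at the transition state. On this distance, the forecast of 2.15 Å for C4-C3 was 0.04 Å too long, which counts as a hit. The other new bond shows a C9-C5 distance of 2.46 Å. The forecast of 2.55 Å for C9-C5 was 0.09 Å too long, which counts as a hit. For scale, the finished ring has a C4-C3 distance of 1.52 Å at the product end of the path and a C9-C5 distance of 1.54 Å.

The next question is what it costs to get there. A word on conventions: barriers are counted from the separated molecules; unless something else is named they are given in electronic energy, in the gas phase, at B3LYP-D3(BJ)/def2-TZVP//B3LYP-D3(BJ)/def2-SVP. The choice of method matters for the number: with the saddle point and the minima on both sides kept as optimised at B3LYP-D3(BJ)/def2-SVP, the barrier in electronic energy above the separated molecules in the gas phase comes to 9.8 kcal/mol at B3LYP-D3(BJ)/def2-SVP, 10.1 kcal/mol at B3LYP-D3(BJ)/6-31G(d), 14.5 kcal/mol at M06-2X/6-311+G(d,p), 19.1 kcal/mol at ωB97X-D/def2-TZVP and 15.3 kcal/mol at B3LYP-D3(BJ)/def2-TZVP. Concerning that last value, the blind forecast of 20.0 kcal/mol for the barrier in electronic energy above the separated molecules at B3LYP-D3(BJ)/def2-TZVP//B3LYP-D3(BJ)/def2-SVP in the gas phase was 4.7 kcal/mol too high. The step as a whole ends at a reaction energy in electronic energy between the separate, relaxed molecules of the two sides at B3LYP-D3(BJ)/def2-TZVP//B3LYP-D3(BJ)/def2-SVP in the gas phase that comes to -37.3 kcal/mol.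

What remains is how far the bonds have come at the saddle point. For this, charges are IAO charges and bond orders are Wiberg bond orders in the IAO basis, at B3LYP-D3(BJ)/def2-SVP. In the calculation, C4-C3 has covered 40% of the way to its product bond order at the transition state, and C9-C5 has covered 25% of the way to its product bond order. Over both, the two forming bonds have made 33% of their change in bond order on average. As to where the saddle point lies on the path, the blind forecast that the transition state would be central does not hold: the transition state is early. With the geometries unchanged, a better level, ωB97M-V/def2-TZVP, gives this step a barrier of 17.9 kcal/mol and a reaction energy of -47.1 kcal/mol.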